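`CC(C)[N@H+:8](C)[BH3-:9].[CH2:3]=[O:4]`

Let us start with what stands on the board. Two molecules go in and two come out. N8 carries four groups: a methyl group, an isopropyl group, the hydrogen H8 and the boron B9. As drawn, N8 has a formal plus charge and B9 a formal minus charge. B9 carries H9 and two further hydrogens. In the partner, C3 is double-bonded to O4, and C3 carries two hydrogens and no carbon group.

Written out in full, the step is `CC(C)[N@H+:8](C)[BH3-:9].[CH2:3]=[O:4]>>CC(C)[N:8](C)[BH2:9].[CH3:3][OH:4]`.

The step drawn here, read from left to right, is a transfer of two hydrogens from an amine borane to a carbonyl group.

Now we read the changes off the drawing. H8 moves from N8 to O4, and H9 moves from B9 to C3. H8-N8 and B9-H9 break, H8-O4 and H9-C3 form, and C3-O4 drops to a single bond. On the right of the arrow, N8 and B9 are still bonded to each other, the formal charges are gone, and each of these two atoms has three bonds. The methyl and isopropyl groups stay on N8, and the two further hydrogens stay on B9. C3 now carries three hydrogens and O4, and O4 carries the former H8. The drawing tells us which bonds change, and it leaves open how high the way is and how the changes are spread along it.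

The setting, unless another is named: electronic energy, B3LYP-D3(BJ)/def2-SVP, the gas phase, with a barrier measured from the complex of the two partners. Bond orders are Wiberg bond orders in the IAO basis and charges are IAO charges.

We walk along the path from the reactant end and keep our eyes on H8 and H9, each with its old bond and its new one. The point at 24% of the stretch of the path in which the bonds change has an electronic energy at B3LYP-D3(BJ)/def2-SVP in the gas phase of 5.9 kcal/mol above the complex of the two partners, with 1.60 Å for H8-O4 (bond order 0.13), 1.75 Å for H9-C3 (0.17), 1.04 Å for H8-N8 (0.76), 1.26 Å for B9-H9 (0.78).

Where does the transition state lie on this path? The transition state is reached at 45% of the stretch of the path in which the bonds change. And how far have the bond changes come there? Judged by how far the bond changes have come at the transition state, 37% on average (under 40% early, over 60% late), the transition state is early; the per cent of the stretch says where it lies on the way, which is another measure.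

How high is that saddle point? The calculation gives an 8.1 kcal/mol barrier above the complex of the two partners, in electronic energy at B3LYP-D3(BJ)/def2-SVP in the gas phase. Beside it stands a 12.1 kcal/mol barrier above the complex of the two partners, in electronic energy at ωB97M-V/def2-TZVP//B3LYP-D3(BJ)/def2-SVP in the gas phase.

What about the two bonds at H9 at the saddle point? At the transition state, B9-H9 and H9-C3 are about equally far along. And at H8, do H8-N8 and H8-O4 change together or one after the other? Along the path H8-O4 and H8-N8 change together.

We stay with H8 and its two bonds for the next point on the path. The point at 51% of the stretch of the path in which the bonds change has an electronic energy at B3LYP-D3(BJ)/def2-SVP in the gas phase of 6.8 kcal/mol above the complex of the two partners, with 1.25 Å for H8-O4 (bond order 0.42), 1.26 Å for H9-C3 (0.59), 1.25 Å for H8-N8 (0.46), 1.47 Å for B9-H9 (0.36). The point at 51% of that stretch is not the path's end: its energy stands 26.8 kcal/mol above the minimum at the product end of the path. For the whole step we have a -20.0 kcal/mol reaction energy between the minima at the two ends of the path, in electronic energy at B3LYP-D3(BJ)/def2-SVP in the gas phase.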